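Read as drawn, `CC(C)(C)[CH:1]=[N+:3]=[N-:8].COC(=O)[C:6]#[C:5]C(F)(F)F>>COC(=O)[C:6]1=[C:5](C(F)(F)F)[N:8]=[N:3][C@@H:1]1C(C)(C)C` brings the diazo carbon C1, which carries a tert-butyl group and one hydrogen, to an alkyne whose two carbons bear different groups: C5 holds a trifluoromethyl group and C6 a methyl ester group. The step drawn here, read from left to right, is a 1,3-dipolar cycloaddition of a diazo compound to an alkyne.

The diazo compound presents a chain of three atoms, C1, N3 and N8, with a formal positive charge on the central nitrogen N3 and a formal negative charge on the terminal nitrogen N8. The tert-butyl group joins C1 through a quaternary carbon. In the alkyne, neither C5 nor C6 bears a hydrogen. The carbonyl carbon of the ester group stands directly next to C6, and the carbon of the trifluoromethyl group, with its three fluorines, stands directly next to C5.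

The two ends of the alkyne differ, so the drawing has to say which end meets which end of the diazo compound: C1 meets C6, the carbon with the ester group, and N8 meets C5, the carbon with the trifluoromethyl group. Two bonds form, C1-C6 and N8-C5. C1-N3 drops to a single bond, and C6-C5, a triple bond in the alkyne, is a double bond in the product.

New in the product is a ring of five atoms, closed by those two bonds, and the formal charges on N3 and N8 are gone. C1 now bears its hydrogen, the tert-butyl group, N3 and C6, and it is drawn as a stereocentre. C5 keeps the trifluoromethyl group and C6 the ester group.

The geometries come from B3LYP-D3(BJ)/def2-SVP; the barriers, electronic energies in the gas phase, count from the complex of the two partners. From the separated molecules this step's barrier at B3LYP-D3(BJ)/def2-SVP reads -0.3 kcal/mol: the minus sign means that the saddle point lies below them; they first bind to a complex 9.6 kcal/mol below them, and from that complex the barriers here are counted. The depth of the complex is no sharp number here: in a double-zeta basis close partners borrow each other's basis functions, and that lowers both the complex and the transition state by a few kcal/mol against the separated molecules. At B3LYP-D3(BJ)/def2-SVP this step's barrier is 9.3 kcal/mol, at B3LYP-D3(BJ)/def2-TZVP 9.0 kcal/mol: a move by -0.3 kcal/mol. The 248 steps of its class computed alike show +0.8 kcal/mol in the median for that change, eight of ten between -0.1 kcal/mol and +1.7 kcal/mol: this step lies under the lower end of that span. In eight of ten or more of these steps the class's median, added to the barrier at B3LYP-D3(BJ)/def2-SVP, gave the barrier at B3LYP-D3(BJ)/def2-TZVP to within 0.9 kcal/mol: on a next step of the class computed alike allow for that much. This step's own sum, 10.1 kcal/mol, misses its barrier at B3LYP-D3(BJ)/def2-TZVP by 1.1 kcal/mol: more than the allowance; with nothing added the two barriers lie 0.3 kcal/mol apart; this step is one of the 248 steps counted.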